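The question is how high the barrier of `N(c1ccc(C#N)cc1)c1nc([C@@H](c2ccc(cc2)/[CH:8]=[CH:7]/C#N)NO)ccn1.[CH:2]1=[CH:1]C[CH:6]=[CH:5]1>>N(c1ccc(cc1)C#N)c1nc(ccn1)[C@H](NO)c1ccc([C@H:8]2[C@@H:7]([C@H:6]3[CH:5]=[CH:2][C@@H:1]2C3)C#N)cc1` stands and how long the new bonds C8-C1 and C7-C6 are at the saddle point. The forecaster pictured both new bonds forming in a single step. It reasoned that the pre-organised geometry of the diene would keep down the cost of reaching the transition state. The forecaster was given the structures, the changing bonds, the method and the questions, but no number. The forecaster reasoned that the cyano group on C7 would lower the acceptor orbital of the alkene and so bring the barrier down from that of an unactivated alkene. It expected the aryl ring on C8 to make this alkene less reactive than a simple terminal acrylic nitrile, since the conjugation of the ring with the alkene would be partly sacrificed. The forecaster assumed that the distant pyrimidine, hydroxylamine and anilino parts would take no direct part. It argued that in the gas phase the electronic energy would gain from dispersion contact between the diene and the aryl ring or nitrile and would carry no entropy penalty. The forecaster inferred one figure for the barrier from these points.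

On the lengths, the forecaster reasoned that a lone cyano group would normally make C8 the more electrophilic end and so favour a shorter C8-C1 bond. It reasoned that the aryl ring on C8 would work against this, and that benzylic conjugation would stabilise developing character at C8. It judged that these effects would largely cancel, since the nitrile would be only a moderate acceptor. The forecaster expected slight asynchronicity with C7-C6 the shorter of the two forming bonds. The forecaster guessed one length for each.

In the drawn product, C8 is bonded to C1 and C7 to C6; C7-C8, C1-C2 and C5-C6 are single bonds and C2-C5 is a double bond. In kind, the step is a Diels-Alder reaction. Behind geometries and energies stands OrbMol v2, which is a neural network potential. The potential stands in for ωB97M-V with def2-TZVPD. Energies and geometries both include a correction from a small network taught on like steps at the potential's target DFT level. Now for the energies: gas-phase electronic energy is meant, measured from the isolated molecules. This step has a barrier of 13.3 kcal/mol. The blind forecast of 16.0 kcal/mol for the barrier lies 2.7 kcal/mol over the calculated value. The whole step comes to a reaction energy of -27.8 kcal/mol, between the separated, relaxed molecules of both sides. The barrier comes from a single initial conformer.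

Next comes the question of how far each bond has changed. Charges and Wiberg bond orders stem from GFN2-xTB. The alkene bond of the substrate has a bond order of 1.41 for C7-C8 in the transition state. The ring of the cyclopentadiene carries a bond order of 1.46 for C1-C2, a bond order of 1.40 for C2-C5 and a bond order of 1.47 for C5-C6. Between the two molecules the computation yields a bond order of 0.32 for C8-C1 and a bond order of 0.31 for C7-C6. The substrate has taken up electron density at the saddle point, and the cyclopentadiene has given up electron density at the transition state.

The remaining question is the length of the new bonds. As a yardstick, the calculation finds C8-C1 at 1.57 Å at the path's end and C7-C6 at 1.57 Å in the path's last minimum. The saddle point shows C8-C1 measuring 2.19 Å. The guess of 2.28 Å for C8-C1 is 0.09 Å longer than the calculated value. The same structure has C7-C6 of length 2.21 Å at the saddle point. The forecast of 2.21 Å for C7-C6 is exactly the calculated value. The nitrile group on the alkene lies away from the diene (exo), and the other approach is not told here.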